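The bonds to be made and broken are read off the labelled reaction `[H]/[N:3]=[N:2]/[CH:4]1CC(C)(C)[C:5]1=O>>CC1(C)C[CH:4]=[N:2][NH:3][C:5]1=O`: N3-C5 forms and C5-C4 breaks. Its class: steps of two public data sets, computed anew, in which bonds between the same elements form, break and change their order in the same pattern.

The reactant is a cyclobutanone, a four-membered carbon ring in which the carbonyl carbon C5 is bonded on one side to C4 and on the other to a ring carbon bearing two methyl groups. A methylene carbon completes the ring between that quaternary carbon and C4. C4 carries one hydrogen and, outside the ring, a diazene chain: C4 is bonded to N2, N2 is doubly bonded to N3, and N3 is the terminal nitrogen, with one hydrogen of its own. Neither nitrogen lies in the ring, and no atom bears a formal charge as drawn.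

The carbonyl carbon is the atom that changes partners. The ring bond C5-C4 breaks, and C5 is joined to the terminal nitrogen through the new bond N3-C5. Along the chain, C4-N2 rises to a double bond and N3-N2 drops to a single bond. One bond thus forms and one breaks, and at the saddle point the reacting atoms C5, C4, N2 and N3 form a ring of four atoms. No hydrogen passes from one atom to another in the drawn step. The product is a six-membered ring that holds both nitrogens: C4 is now an imine-type carbon with its one hydrogen, N3 an amide nitrogen with its one hydrogen, and C5 a carbonyl carbon bonded to N3.

Both barriers are electronic energies in the gas phase, counted from the minimum at the reactant end of the path, on geometries from B3LYP-D3(BJ)/def2-SVP. The barrier of this step: 36.6 kcal/mol at M06-2X/def2-TZVP; 37.1 kcal/mol at ωB97M-V/def2-TZVP; the move, +0.5 kcal/mol. Over 30 steps of the class, computed alike, that change has a median of -0.2 kcal/mol; its middle eight tenths run from -0.7 kcal/mol to +0.5 kcal/mol: this step lies at the upper edge of that span. The class's median move, -0.2 kcal/mol, is small: what counts on a next step of this class computed alike is the allowance: the barrier at M06-2X/def2-TZVP with the median added came within 0.7 kcal/mol of the barrier at ωB97M-V/def2-TZVP in eight of ten or more of these steps. On this step itself 36.6 kcal/mol with the median added gives 36.4 kcal/mol, 0.7 kcal/mol from the 37.1 kcal/mol at ωB97M-V/def2-TZVP: within that allowance; with nothing added the two barriers lie 0.5 kcal/mol apart; this step is itself among the 30 steps counted.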